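On seeing `CC[CH2:9][c:2]1[n:5][o:8][c:3](=O)[o:4]1>>CC[CH2:9][N:5]=[C:2]=[O:4].O=[C:3]=[O:8]`, the forecaster reasoned that the weak N5-O8 bond would be the trigger. As drawn, from left to right, this step is a loss of carbon dioxide from a dioxazolone to an isocyanate (the Lossen type).

I read the drawing next. The ring has five atoms: C2, N5, O8, C3 and O4. C2 carries the propyl group through C9. C3 carries a carbonyl oxygen outside the ring. On the right side C9 is bonded to N5, and C2 stands between N5 and O4. O8 leaves with C3 in carbon dioxide. So C9-N5 forms, while C9-C2, N5-O8 and C3-O4 break. That is my list of bonds to follow.

Now the forecaster's line of thought. The forecaster reasoned that N5 would turn electron-poor as N5-O8 stretched and would pull the propyl group across from C2. It thought the propyl group poor at bridging, so the shift would have to wait until N5-O8 had stretched considerably. The forecaster expected the barrier to carry the cost of that stretching. The forecaster expected C9-N5 to be rather long at the saddle point. N5-O8 should be stretched there as well. The forecaster pictured a central transition state, with early carbon dioxide loss balanced against later alkyl transfer.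

I commit to the energies now. The level is ωB97M-V/def2-TZVP//B3LYP-D3(BJ)/def2-SVP in the gas phase and the energies are given in electronic energy, unless something else is named; a barrier is counted from the reactant at its lowest located minimum. The whole step comes with a reaction energy in electronic energy between the separate, relaxed molecules of the two sides at ωB97M-V/def2-TZVP//B3LYP-D3(BJ)/def2-SVP in the gas phase that comes to -35.6 kcal/mol. The saddle point stands at a barrier in electronic energy above the reactant at its lowest located minimum at ωB97M-V/def2-TZVP//B3LYP-D3(BJ)/def2-SVP in the gas phase that comes to 43.2 kcal/mol. The blind forecast of 34.0 kcal/mol for the barrier in electronic energy above the reactant at its lowest located minimum at ωB97M-V/def2-TZVP//B3LYP-D3(BJ)/def2-SVP in the gas phase was 9.2 kcal/mol too low.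

Geometry comes next, bond by bond. I start with the forming bond. The optimised structure has a C9-N5 distance of 2.19 Å at the transition state. The forecast of 2.05 Å for C9-N5 was 0.14 Å too short, which counts as a hit. For comparison I note a C9-N5 distance of 1.44 Å at the product end of the path.

Now the nitrogen-oxygen bond of the ring. It runs from an N5-O8 distance of 1.41 Å at the reactant end of the path to an N5-O8 distance of 1.94 Å at the transition state. The forecast of 1.90 Å for N5-O8 was 0.04 Å too short, which counts as a hit.

Two bonds remain on my list. The bond from the ring to the propyl group shows a C9-C2 distance of 1.49 Å at the reactant end of the path and a C9-C2 distance of 1.57 Å at the transition state. The ring bond at the departing carbon shows a C3-O4 distance of 1.39 Å at the reactant end of the path and a C3-O4 distance of 2.20 Å at the transition state.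

Lengths give me positions. For the bonding I need a second measure. Charges are IAO charges and bond orders are Wiberg bond orders in the IAO basis, at B3LYP-D3(BJ)/def2-SVP. At the saddle point I read a C9-N5 bond order of 0.15 at the transition state and a C9-C2 bond order of 0.82. The bond order of C3-O4 at the transition state, 0.17, is smaller than that of N5-O8, 0.34. Two further bonds belong here. The isocyanate side has a C2-O4 bond order of 1.52 at the transition state, and the carbon dioxide side has an O8-C3 bond order of 1.70.

Charges come in pairs, so I take the two ring oxygens one at a time. I find -0.30 e on O4 at the reactant end of the path and -0.48 e on O4 at the transition state. The other oxygen gives -0.22 e on O8 at the reactant end of the path and -0.30 e on O8 at the transition state.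

How far has each bond come? C9-N5 stands at 14% of its change in bond order, and C9-C2 stands at 20% of its change in bond order. N5-O8 stands at 66% of its change in bond order, and C3-O4 stands at 83% of its change in bond order. At the transition state, C9-N5 is less advanced than N5-O8. Along the path the bonds change in one stage. On average the four forming and breaking bonds stand at 46% of their change in bond order at the transition state. The blind forecast that the transition state would be central holds: the saddle point is central.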